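The bonds that have to be made and broken sit in this step: `COC(=O)C[N+:1](=[CH2:4])[O-:5].N#CC[N:8]=[CH2:6]>>COC(=O)C[N:1]1[CH2:4][N:8](CC#N)[CH2:6][O:5]1`. Two bonds form, C4-N8 and O5-C6. Nothing comes apart outright, yet C4-N1 drops to a single bond and N8-C6 drops to a single bond.

Look at what goes into the flask. The nitrone `[CH2:4]=[N+:1]([O-:5])CC(=O)OC` carries the ester side chain on N1, a methylene end at C4 and the oxygen O5, with a formal positive charge on N1 and a formal negative charge on O5. The imine `[CH2:6]=[N:8]CC#N` brings N8, which bears the cyanomethyl group, and the methylene carbon C6. The ester group and the cyano group ride along on their side chains, untouched in the drawing. C4 ends up on N8, O5 ends up on C6, and the two partners close into the ring of `COC(=O)C[N:1]1[CH2:4][N:8](CC#N)[CH2:6][O:5]1`, with N1, C4, N8, C6 and O5 as its ring atoms and both formal charges gone. The step drawn here, read from left to right, is a 1,3-dipolar cycloaddition of a nitrone to an imine.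

At the saddle point the reacting atoms form a ring of five atoms, and the arrangement is exo. That saddle point and the minima on both sides were optimised at B3LYP-D3(BJ)/def2-SVP; every other level in this account is a single point on those geometries.

As someone who picks barriers out of papers, I want to know two things. How high is the climb from the two molecules to that saddle point? And how far does the number differ from one level to the next? Whatever number I quote has to come with its level. Here the level is B3LYP-D3(BJ)/def2-SVP in the gas phase, energies are told in electronic energy and a barrier is measured from the separated molecules, save where something else is named.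

The shifts come ahead of the barriers themselves, one level at a time, each counted from the geometry's own level. On the first swap, in electronic energy in the gas phase, the change from B3LYP-D3(BJ)/def2-SVP to M06-2X/6-31G(d)//B3LYP-D3(BJ)/def2-SVP moves the barrier, counted from the separated molecules, by 0.4 kcal/mol: the two values count as about the same. On the second swap, in electronic energy in the gas phase, the change from B3LYP-D3(BJ)/def2-SVP to ωB97M-V/def2-TZVP//B3LYP-D3(BJ)/def2-SVP raises the barrier, counted from the separated molecules, by 3.7 kcal/mol. On the third swap, in electronic energy in the gas phase, the change from B3LYP-D3(BJ)/def2-SVP to ωB97X-D/6-311+G(d,p)//B3LYP-D3(BJ)/def2-SVP raises the barrier, counted from the separated molecules, by 4.5 kcal/mol.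

Now the climb itself, with the levels taken in the same order, behind the geometry's own. The barrier in electronic energy above the separated molecules in the gas phase, always with the saddle point and the minima on both sides as optimised at B3LYP-D3(BJ)/def2-SVP, comes to 5.0 kcal/mol at B3LYP-D3(BJ)/def2-SVP, 4.6 kcal/mol at M06-2X/6-31G(d), 8.7 kcal/mol at ωB97M-V/def2-TZVP and 9.5 kcal/mol at ωB97X-D/6-311+G(d,p).

That leaves the energy of the whole change, from the two starting molecules to the ring product. The geometry's own level gives a reaction energy of -28.6 kcal/mol at B3LYP-D3(BJ)/def2-SVP in the gas phase, in electronic energy, between the separate, relaxed molecules of the two sides. Next in line stands a reaction energy of -38.1 kcal/mol at M06-2X/6-31G(d)//B3LYP-D3(BJ)/def2-SVP in the gas phase, in electronic energy, between the separate, relaxed molecules of the two sides. Then comes a reaction energy of -30.2 kcal/mol at ωB97M-V/def2-TZVP//B3LYP-D3(BJ)/def2-SVP in the gas phase, in electronic energy, between the separate, relaxed molecules of the two sides. The last entry is a reaction energy of -28.2 kcal/mol at ωB97X-D/6-311+G(d,p)//B3LYP-D3(BJ)/def2-SVP in the gas phase, in electronic energy, between the separate, relaxed molecules of the two sides.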